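`CC(C)/[CH:9]=[S+:1]/[O-:8].C[C:5]#[C:2]c1ccccn1`

The ring of five reacting atoms at the saddle point runs through C9, S1, O8, C5 and C2, and all of them stand in the reaction as drawn: `CC(C)/[CH:9]=[S+:1]/[O-:8].C[C:5]#[C:2]c1ccccn1>>CC(C)[C@H:9]1[S:1][O:8][C:5](C)=[C:2]1c1ccccn1`. The step drawn here, read from left to right, is a 1,3-dipolar cycloaddition of a sulfine (a thiocarbonyl oxide) to an alkyne. The sulfine `CC(C)/[CH:9]=[S+:1]/[O-:8]` contributes the chain C9, S1 and O8. C9 is its carbon end: it bears one hydrogen and an isopropyl group and is joined to S1 by a double bond. S1 carries the formal positive charge and has no substituent beyond C9 and O8. O8 is a terminal oxygen with the formal negative charge. The alkyne `C[C:5]#[C:2]c1ccccn1` contributes C2 and C5, which are joined by a triple bond and bear no hydrogen. C5 carries a methyl group. C2 carries a pyridine ring, attached through the ring carbon next to the ring nitrogen. The two ends of the sulfine chain each meet one end of the triple bond: the carbon end C9 meets the pyridine-bearing C2, and the oxygen end O8 meets the methyl-bearing C5. Two bonds form, C9-C2 and O8-C5. C9-S1 drops to a single bond, and C2-C5 drops to a double bond. The pyridine ring, the methyl group and the isopropyl group take no part in these changes as drawn. The product `C[C:5]1=[C:2](c2ccccn2)[C@@H:9](C(C)C)[S:1][O:8]1` holds a new ring, closed by C9-C2 and O8-C5, with sulfur and oxygen as neighbours in it. Its formal charges are gone, its one remaining carbon-carbon multiple bond in the ring is C2-C5, and C9 is now a stereocentre bearing hydrogen, isopropyl, S1 and C2. B3LYP-D3(BJ)/def2-SVP for energies, geometries and harmonic frequencies alike, ideal gases at 298.15 K and 1 atm each; in this class two molecules meet at the saddle point, and barriers count from the separated molecules. From electronic to Gibbs free energy a barrier adds three changes: zero-point energy, thermal enthalpy, and entropy times minus the temperature. A correction of +15.3 kcal/mol leads from 7.6 kcal/mol in electronic energy to 22.9 kcal/mol in free energy. The entropy term alone comes to +14.8 kcal/mol: at the saddle point two molecules move as one unit, and free motion has turned into vibration. In the 615 reactions counted for this class the median correction is +13.8 kcal/mol, four in five from +12.6 kcal/mol to +15.3 kcal/mol; here it lies at the upper end of that range. For a further reaction of the class: its electronic barrier plus 13.8 kcal/mol, margin 1.5 kcal/mol: enough in at least four of five counted reactions. 7.6 kcal/mol plus 13.8 kcal/mol makes 21.4 kcal/mol; computed: 22.9 kcal/mol; the gap, 1.5 kcal/mol, lies inside the margin. The def2-SVP basis is too small for the bonds of oxidised sulfur. B3LYP-D3(BJ)/def2-SVP puts this step's electronic barrier too low: on the same geometries ωB97M-V/def2-TZVP gives 18.4 kcal/mol.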